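Start with the drawing: `C/[C:8]([N:2]=[N+:4]=[N-:7])=[N:3]\c1ccc(-c2ccccn2)cc1>>C[c:8]1[n:2][n:4][n:7][n:3]1-c1ccc(-c2ccccn2)cc1` On the left, C8 carries a methyl group, the azide chain through N2, and a double bond to N3. N3 carries a benzene ring, and that ring has a pyridine ring at its para position. The azide chain runs from N2 through N4 to N7, with the formal positive charge on N4 and the formal negative charge on N7. On the right, N3 and N7 are bonded, so a five-membered ring of C8, N2, N4, N7 and N3 has closed. The methyl group stays on C8 and the benzene ring stays on N3. N3-N7 is the new bond, C8-N2 gains double-bond character, and N3-C8 and N2-N4 drop to single bonds. The step drawn here, read from left to right, is an azide-tetrazole ring closure.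

For someone who wants to make or keep this azide, two things are open. How high is the barrier to closing that ring, and how much does the figure depend on the level chosen? The saddle point and the minima on both sides were optimised at B3LYP-D3(BJ)/def2-SVP, and every other level here is a single point on those geometries. Throughout, barriers are counted from the minimum at the reactant end of the path; unless something else is named they are given in electronic energy, in the gas phase, at B3LYP-D3(BJ)/def2-SVP.

Two of the other levels keep the functional of the geometry's own level and swap the basis set. On the first of them, in electronic energy in the gas phase, the change from B3LYP-D3(BJ)/def2-SVP to B3LYP-D3(BJ)/6-31G(d)//B3LYP-D3(BJ)/def2-SVP lowers the barrier, counted from the minimum at the reactant end of the path, by 2.0 kcal/mol. On the second, in electronic energy in the gas phase, the change from B3LYP-D3(BJ)/def2-SVP to B3LYP-D3(BJ)/def2-TZVP//B3LYP-D3(BJ)/def2-SVP moves the barrier, counted from the minimum at the reactant end of the path, by 0.3 kcal/mol, which counts as about the same. Two further levels change both functional and basis set. For the first of this pair, in electronic energy in the gas phase, the change from B3LYP-D3(BJ)/def2-SVP to M06-2X/6-311+G(d,p)//B3LYP-D3(BJ)/def2-SVP raises the barrier, counted from the minimum at the reactant end of the path, by 2.4 kcal/mol. For the second, in electronic energy in the gas phase, the change from B3LYP-D3(BJ)/def2-SVP to M06-2X/6-31G(d)//B3LYP-D3(BJ)/def2-SVP raises the barrier, counted from the minimum at the reactant end of the path, by 1.3 kcal/mol. The final level keeps the basis set of the geometry's own level and changes the functional, and there, in electronic energy in the gas phase, the change from B3LYP-D3(BJ)/def2-SVP to PBE0-D3(BJ)/def2-SVP//B3LYP-D3(BJ)/def2-SVP moves the barrier, counted from the minimum at the reactant end of the path, by 0.6 kcal/mol, which counts as about the same.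

Now the barriers themselves, in the same order of levels. With the saddle point and the minima on both sides kept as optimised at B3LYP-D3(BJ)/def2-SVP, the barrier in electronic energy above the minimum at the reactant end of the path in the gas phase comes to 14.1 kcal/mol at B3LYP-D3(BJ)/def2-SVP, 12.1 kcal/mol at B3LYP-D3(BJ)/6-31G(d), 14.4 kcal/mol at B3LYP-D3(BJ)/def2-TZVP, 16.5 kcal/mol at M06-2X/6-311+G(d,p), 15.4 kcal/mol at M06-2X/6-31G(d) and 14.7 kcal/mol at PBE0-D3(BJ)/def2-SVP.

The other end of the path is the closed ring, `Cc1nnnn1-c1ccc(-c2ccccn2)cc1`, set against the open azide, `C/C(N=[N+]=[N-])=N\c1ccc(-c2ccccn2)cc1`. What does the ring closure come to overall? The geometry's own level has a reaction energy in electronic energy between the minima at the two ends of the path at B3LYP-D3(BJ)/def2-SVP in the gas phase that comes to -11.8 kcal/mol. The first basis-set swap brings a reaction energy in electronic energy between the minima at the two ends of the path at B3LYP-D3(BJ)/6-31G(d)//B3LYP-D3(BJ)/def2-SVP in the gas phase that comes to -15.2 kcal/mol. The second brings a reaction energy in electronic energy between the minima at the two ends of the path at B3LYP-D3(BJ)/def2-TZVP//B3LYP-D3(BJ)/def2-SVP in the gas phase that comes to -10.8 kcal/mol. From the pair that changes both functional and basis set, the first has a reaction energy in electronic energy between the minima at the two ends of the path at M06-2X/6-311+G(d,p)//B3LYP-D3(BJ)/def2-SVP in the gas phase that comes to -16.3 kcal/mol. The second of that pair has a reaction energy in electronic energy between the minima at the two ends of the path at M06-2X/6-31G(d)//B3LYP-D3(BJ)/def2-SVP in the gas phase that comes to -19.4 kcal/mol. The final level carries a reaction energy in electronic energy between the minima at the two ends of the path at PBE0-D3(BJ)/def2-SVP//B3LYP-D3(BJ)/def2-SVP in the gas phase that comes to -16.4 kcal/mol.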